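What the forecaster could see was a drawing, the list of bonds that change, the level and the medium. What it could not see was any number from the calculation: no energy, no distance, no bond order. The step as drawn is `C/[N:1]=[CH:4]/[CH:5]=[C:6](/c1ccc(C#N)cc1)[CH3:9]>>C[NH:1]/[CH:4]=[CH:5]\[C:6](c1ccc(C#N)cc1)=[CH2:9]`. The step drawn here, read from left to right, is a [1,5] sigmatropic shift of hydrogen from a methyl group, cis to the imine carbon and facing the lone pair of nitrogen, to the nitrogen of a 1-azadiene, giving a dienamine.

Start with the left side. N1 carries a methyl group and is double-bonded to C4. C4 is joined to C5, and C5 is double-bonded to C6. C6 carries a benzene ring with a cyano group at the para position, and it also carries C9, which is a methyl carbon here. On the right side, C9 has become a methylene end and N1 carries the former H9. So H9-C9 breaks and H9-N1 forms. Along the chain, C4-N1 drops to a single bond and C5-C4 rises to a double bond. C6-C5 drops to a single bond and C9-C6 rises to a double bond.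

The forecaster reasoned that the cost of the step would lie in moving the hydrogen between carbon and nitrogen while the pi system reorganised. It judged that the lone pair and electronegativity of nitrogen should make it a good acceptor for the hydrogen. It concluded that the barrier should come out somewhat below that of an all-carbon chain. The forecaster thought the aryl ring on C6 should not push the transition state strongly toward either end. It expected the hydrogen to sit roughly midway between C9 and N1. The forecaster assumed a carbon-hydrogen bond to be longer than a nitrogen-hydrogen bond, so it expected the breaking bond to be somewhat longer than the forming one. It expected a central transition state.

Now the optimised structures, beginning with the bond that has to break. The starting imine has an H9-C9 distance of 1.09 Å at the reactant end of the path. Next comes an H9-C9 distance of 1.40 Å at the transition state. The forecast of 1.38 Å for H9-C9 is 0.02 Å shorter than the calculated value and counts as a hit.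

On the nitrogen side, the finished bond comes to an H9-N1 distance of 1.02 Å at the product end of the path. Against that stands an H9-N1 distance of 1.31 Å at the transition state. The forecast of 1.32 Å for H9-N1 is 0.01 Å longer than the calculated value and counts as a hit.

Distances are one measure of the saddle point, and bond orders are another. By bond order is meant the Wiberg bond order in the IAO basis, by charge the IAO charge, at B3LYP-D3(BJ)/def2-SVP. How far have the bonds come? The migrating hydrogen is held by an H9-N1 bond order of 0.45 at the transition state and an H9-C9 bond order of 0.44. Along the chain, the two bonds drawn double in the starting imine show a C4-N1 bond order of 1.55 and a C6-C5 bond order of 1.42. The two bonds drawn double in the dienamine show a C9-C6 bond order of 1.31 and a C5-C4 bond order of 1.34. H9-N1 has made 50% of its change in bond order, and H9-C9 has made 53% of its change in bond order. The two forming and breaking bonds have made 51% of their change in bond order on average. H9-C9 and H9-N1 are about equally far along at the transition state. The blind forecast that the transition state would be central holds: the saddle point is central.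

The charges on the three atoms in play come next. H9 has a charge of 0.17 e on H9 at the reactant end of the path and then a charge of 0.22 e on H9 at the transition state. C9 has a charge of -0.41 e on C9 at the reactant end of the path and then a charge of -0.46 e on C9 at the transition state. N1 has a charge of -0.26 e on N1 at the reactant end of the path and then a charge of -0.26 e on N1 at the transition state.

Now the energy of the step. Unless something else is named, an energy here is an electronic energy at ωB97M-V/def2-TZVP on geometries from B3LYP-D3(BJ)/def2-SVP in the gas phase and a barrier is counted from the minimum at the reactant end of the path. The path has a single stage. The two ends of the step are separated by a reaction energy that comes to 1.8 kcal/mol in electronic energy between the minima at the two ends of the path at ωB97M-V/def2-TZVP//B3LYP-D3(BJ)/def2-SVP in the gas phase.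

A surrounding medium can also be placed around the molecule. Going from the gas phase to a conductor-like polarizable continuum model of toluene at B3LYP-D3(BJ)/def2-SVP, in electronic energy, moves the barrier, counted from the reactant at its lowest located minimum, by 0.9 kcal/mol: the two values count as about the same. For the second medium, going from the gas phase to a conductor-like polarizable continuum model of acetonitrile at B3LYP-D3(BJ)/def2-SVP, in electronic energy, raises the barrier, counted from the reactant at its lowest located minimum, by 1.7 kcal/mol.

That leaves the height of the pass itself. With the saddle point and the minima on both sides kept as optimised at B3LYP-D3(BJ)/def2-SVP, the barrier in electronic energy above the minimum at the reactant end of the path in the gas phase comes to 24.4 kcal/mol at B3LYP-D3(BJ)/def2-SVP, 27.2 kcal/mol at M06-2X/def2-TZVP, 26.9 kcal/mol at ωB97X-D/6-311+G(d,p), 27.1 kcal/mol at ωB97X-D/def2-TZVP and 27.7 kcal/mol at ωB97M-V/def2-TZVP. The blind forecast of 32.0 kcal/mol for the barrier in electronic energy above the minimum at the reactant end of the path at ωB97M-V/def2-TZVP//B3LYP-D3(BJ)/def2-SVP in the gas phase lies 4.3 kcal/mol over the calculated value.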